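What does the transition state of the step `N#Cc1cccc([N:6]=[N+:3]=[N-:5])c1.c1coc([C:7]#[CH:2])c1>>N#Cc1cccc(-[n:6]2[n:3][n:5][cH:2][c:7]2-c2ccco2)c1` look like, and how high is the barrier?

On the left, N6 carries a benzene ring, and that ring bears a cyano group meta to the azide. N3 stands in the middle of the azide chain and N5 is its free end. In the other molecule, C7 carries a furan ring, while C2 is the alkyne end with its one hydrogen. Partner A is `N#Cc1cccc([N:6]=[N+:3]=[N-:5])c1`, which bears N3, N5 and N6, and partner B is `[CH:2]#[C:7]c1ccco1`, which bears C2 and C7. The step drawn here, read from left to right, is a 1,3-dipolar cycloaddition of an azide to an alkyne.

Two bonds form: N6-C7 and N5-C2. They tie the two ends of the azide chain to the two alkyne carbons. In the product, N6 still carries the benzene ring and C7 still carries the furan ring. The new ring holds three nitrogens and two carbons.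

The forecaster mistook N5 for the nucleophilic end, which in an azide is the substituted nitrogen, here N6, and reasoned that N5 should keep that role despite the cyano group. It reasoned that C2 should be the accessible, electrophilic end of the alkyne. On the forecaster's premises, one would expect N5 to reach C2 earlier than N6 reaches C7. The forecaster expected N6-C7 to trail because it joins two substituted centres. It guessed a distance for each bond at the transition state, with N6-C7 the longer. The forecaster judged that the cyano group and the furan ring should help the barrier only slightly. It thought the two rings meeting at N6-C7 should offset that help. It assumed that bringing two molecules together would add an entropy cost to the electronic barrier.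

Now the transition state itself. The optimised structure has a single imaginary frequency of 408i cm-1 and N6-C7 at 2.35 Å and N5-C2 at 2.04 Å at the transition state. As to the distance at the aryl nitrogen, the forecast of 2.32 Å for N6-C7 was 0.03 Å too short, which counts as a hit. At the free end of the azide, the forecast of 2.12 Å for N5-C2 was 0.08 Å too long, which counts as a hit.

Bonding comes next, and bond orders are Wiberg bond orders in the IAO basis and charges are IAO charges, at B3LYP-D3(BJ)/def2-SVP. The same structure carries N6-C7 with a bond order of 0.20 at the transition state and N5-C2 with a bond order of 0.37. The two forming bonds have made 22% of their change in bond order on average, and this is an early transition state. The path runs in one stage, and along the path N5-C2 changes before N6-C7. On the sequence of the two bonds, the blind forecast that N5-C2 would be further along than N6-C7 at the transition state has the numbers leaning in its favour: they put N5-C2 ahead, though not by enough on every measure for a firm call.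

Which partner gives electrons on the way to this point? Partner B has given up 0.08 e of charge at the transition state, and partner A has taken up 0.08 e of charge at the transition state. Among the frontier orbitals, the gap from the HOMO of partner A to the LUMO of partner B at B3LYP-D3(BJ)/def2-SVP, 6.1 eV, is larger than the gap from the HOMO of partner B to the LUMO of partner A at B3LYP-D3(BJ)/def2-SVP, 4.2 eV.

How high is the climb? Unless something else is named, barriers are counted from the separated molecules and given in free energy (harmonic, 1 M), in the gas phase, at ωB97M-V/def2-TZVP//B3LYP-D3(BJ)/def2-SVP. The calculation gives a barrier of 28.4 kcal/mol at ωB97M-V/def2-TZVP//B3LYP-D3(BJ)/def2-SVP in the gas phase, in free energy (harmonic, 1 M), above the separated molecules. For the height of the climb, the blind forecast of 31.0 kcal/mol for the barrier in free energy (harmonic, 1 M) above the separated molecules at ωB97M-V/def2-TZVP//B3LYP-D3(BJ)/def2-SVP in the gas phase was 2.6 kcal/mol too high.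

What does it cost, in electronic energy, to bend each partner into shape? The 19.8 kcal/mol of electronic energy to distort partner A, the 7.3 kcal/mol of electronic energy to distort partner B and the electronic interaction energy of -16.1 kcal/mol between them add up to the barrier of 11.0 kcal/mol in electronic energy above the separated molecules at B3LYP-D3(BJ)/def2-SVP in the gas phase.

Where does the step end? It ends with a -55.1 kcal/mol reaction energy at ωB97M-V/def2-TZVP//B3LYP-D3(BJ)/def2-SVP in the gas phase, in free energy (harmonic, 1 M), between the separate, relaxed molecules of the two sides.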